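Six atoms carry the whole change in `C/[CH:4]=[CH:5]/[CH2:3][O:6]/[CH:8]=[CH:2]/[N+](=O)[O-]`: C2, C8, O6, C3, C5 and C4, which stand as a chain in the reactant and form a ring of six atoms at the transition state, in the boat shape. C2 bears the nitro group and C4 bears the methyl group. C2-C4 forms, and O6-C3 breaks. Within the same step C8-O6 rises to a double bond and C3-C5 rises to a double bond, while C2-C8 drops to a single bond and C5-C4 drops to a single bond. The result is `C[C@H:4]([CH:5]=[CH2:3])[C@@H:2]([N+](=O)[O-])[CH:8]=[O:6]`, an aldehyde with a vinyl group and two adjacent stereocentres at C2 and C4.

How high does this saddle point lie above the reactant, and how does the answer depend on the kind of energy in which it is quoted? A convention comes before any value: unless something else is named, an energy here is an electronic energy at ωB97M-V/def2-TZVP on geometries from B3LYP-D3(BJ)/def2-SVP in the gas phase, and a barrier is counted from the reactant at its lowest located minimum. On that footing the calculation finds a barrier of 33.5 kcal/mol in electronic energy above the reactant at its lowest located minimum at ωB97M-V/def2-TZVP//B3LYP-D3(BJ)/def2-SVP in the gas phase.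

What does the vibrational ground state add? Going from electronic energy to electronic energy with zero-point energy at B3LYP-D3(BJ)/def2-SVP in the gas phase lowers the barrier, counted from the reactant at its lowest located minimum, by 1.9 kcal/mol. The saddle point then stands at a barrier of 31.7 kcal/mol in electronic energy with zero-point energy above the reactant at its lowest located minimum at ωB97M-V/def2-TZVP//B3LYP-D3(BJ)/def2-SVP in the gas phase. Thermal terms come next, and going from electronic energy to enthalpy at B3LYP-D3(BJ)/def2-SVP in the gas phase lowers the barrier, counted from the reactant at its lowest located minimum, by 2.1 kcal/mol. The corresponding value is a barrier of 31.4 kcal/mol in enthalpy above the reactant at its lowest located minimum at ωB97M-V/def2-TZVP//B3LYP-D3(BJ)/def2-SVP in the gas phase.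

With the entropy of all vibrations taken as harmonic, going from electronic energy to free energy (harmonic, 1 atm) at B3LYP-D3(BJ)/def2-SVP in the gas phase moves the barrier, counted from the reactant at its lowest located minimum, by 0.9 kcal/mol, which counts as about the same. Quoted in this way, the step has a barrier of 32.6 kcal/mol in free energy (harmonic, 1 atm) above the reactant at its lowest located minimum at ωB97M-V/def2-TZVP//B3LYP-D3(BJ)/def2-SVP in the gas phase.

The harmonic formula is one of two ways to treat the softest vibrations. In the treatment after Grimme the entropy of every vibration is placed between that of a harmonic oscillator and that of a free rotor, moving toward the rotor as the vibration becomes softer, while zero-point energy and enthalpy remain harmonic. Under this treatment, going from electronic energy to free energy (low modes after Grimme, 1 atm) at B3LYP-D3(BJ)/def2-SVP in the gas phase lowers the barrier, counted from the reactant at its lowest located minimum, by 1.2 kcal/mol. The computed result is a barrier of 32.3 kcal/mol in free energy (low modes after Grimme, 1 atm) above the reactant at its lowest located minimum at ωB97M-V/def2-TZVP//B3LYP-D3(BJ)/def2-SVP in the gas phase.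

What remains is the standard state. One molecule enters the step and one molecule leaves it. In the harmonic treatment, the other standard state yields a barrier of 32.6 kcal/mol in free energy (harmonic, 1 M) above the reactant at its lowest located minimum at ωB97M-V/def2-TZVP//B3LYP-D3(BJ)/def2-SVP in the gas phase. For the treatment after Grimme the final entry is a barrier of 32.3 kcal/mol in free energy (low modes after Grimme, 1 M) above the reactant at its lowest located minimum at ωB97M-V/def2-TZVP//B3LYP-D3(BJ)/def2-SVP in the gas phase.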